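If I take the saddle point of this step to other levels of theory, what becomes of its barrier?

Let us begin with the two molecules as drawn. In `[CH:3]#[N+:2][NH-:7]`, C3 carries one hydrogen and a triple bond to N2, N2 bears the positive formal charge, and N7 bears one hydrogen and the negative formal charge. In `C=CC[CH:5]=[CH2:6]`, C6 is a methylene end, and C5 carries one hydrogen and a methylene group that leads on to a second carbon-carbon double bond. That second double bond is still drawn in the product, `C=CC[C@@H:5]1[CH:3]=[N:2][NH:7][CH2:6]1`.

Two bonds must form: C3-C5 forms, and N7-C6 forms. C5-C6 drops to a single bond, and C3-N2, drawn triple on the left, is drawn double on the right. The product holds a ring of five atoms. As drawn, from left to right, this step is a 1,3-dipolar cycloaddition of a nitrile imine to an alkene. At the saddle point, the reacting atoms form a ring of five atoms.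

Now to your question. The saddle point and the minima on both sides were optimised at B3LYP-D3(BJ)/def2-SVP. The energies at M06-2X/def2-TZVP and ωB97X-D/def2-TZVP are single points on those geometries. So three questions are open. How far does the barrier shift at each single point? What is the barrier at each level? And what reaction energy does each level give?

As the convention for all that comes, the level is B3LYP-D3(BJ)/def2-SVP in the gas phase and the energies are given in electronic energy, unless something else is named; a barrier is counted from the separated molecules.

Let us take the shifts one functional after the other. Going from B3LYP-D3(BJ)/def2-SVP to M06-2X/def2-TZVP//B3LYP-D3(BJ)/def2-SVP, in electronic energy in the gas phase, raises the barrier, counted from the separated molecules, by 4.4 kcal/mol. Next, going from B3LYP-D3(BJ)/def2-SVP to ωB97X-D/def2-TZVP//B3LYP-D3(BJ)/def2-SVP, in electronic energy in the gas phase, raises the barrier, counted from the separated molecules, by 4.7 kcal/mol.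

Now for the barriers themselves: with the saddle point and the minima on both sides kept as optimised at B3LYP-D3(BJ)/def2-SVP, the barrier in electronic energy above the separated molecules in the gas phase comes to 5.7 kcal/mol at B3LYP-D3(BJ)/def2-SVP, 10.0 kcal/mol at M06-2X/def2-TZVP and 10.4 kcal/mol at ωB97X-D/def2-TZVP.

The last question concerns the two sides of the reaction, the separated molecules and the product. The calculation arrives at a -62.9 kcal/mol reaction energy in electronic energy between the separate, relaxed molecules of the two sides at B3LYP-D3(BJ)/def2-SVP in the gas phase. Next comes a -65.2 kcal/mol reaction energy in electronic energy between the separate, relaxed molecules of the two sides at M06-2X/def2-TZVP//B3LYP-D3(BJ)/def2-SVP in the gas phase. The remaining single point brings a -65.9 kcal/mol reaction energy in electronic energy between the separate, relaxed molecules of the two sides at ωB97X-D/def2-TZVP//B3LYP-D3(BJ)/def2-SVP in the gas phase.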